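A: The reactant `O=[C:6]1[CH2:2][C@@H:3](c2ncco2)[O:1]1` is a four-membered ring. The oxazole ring sits on C3, which also carries O1. C6 is the carbonyl carbon bonded to O1, and the methylene C2 joins C6 to C3.

B: Which bonds change?

A: C2-C3 and O1-C6 break. C2-C6 and C3-O1 each rise to a double bond. That leaves ketene `C=C=O` and the aldehyde `O=Cc1ncco1`.

B: How high should the climb be?

A: The forecaster reasoned that a carbon-carbon bond and a carbon-oxygen bond must both go for only weak stabilisation. It expected the oxazole to spread positive charge from C3 and so to ease the step somewhat.

B: And the energy of the two fragments?

A: The forecaster reasoned that opening the ring into two closed-shell fragments would favour the products. It expected energy-rich ketene and the lost ester stabilisation to count against them. The aldehyde conjugated to the oxazole should give back a little. The forecaster concluded that the fragmentation would be uphill in electronic energy.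

B: On what footing do the energies stand?

A: Energies are given in electronic energy at ωB97M-V/def2-TZVP//B3LYP-D3(BJ)/def2-SVP in the gas phase, unless something else is named, and a barrier is counted from the reactant at its lowest located minimum.

B: Then how high is the saddle point?

A: The calculation finds a 59.9 kcal/mol barrier in electronic energy above the reactant at its lowest located minimum at ωB97M-V/def2-TZVP//B3LYP-D3(BJ)/def2-SVP in the gas phase. The blind forecast of 49.0 kcal/mol for the barrier in electronic energy above the reactant at its lowest located minimum at ωB97M-V/def2-TZVP//B3LYP-D3(BJ)/def2-SVP in the gas phase lies 10.9 kcal/mol under the calculated value.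

B: And the products?

A: Ketene and the aldehyde come apart with a reaction energy of 31.6 kcal/mol in electronic energy between the separate, relaxed molecules of the two sides at ωB97M-V/def2-TZVP//B3LYP-D3(BJ)/def2-SVP in the gas phase. The blind forecast of 19.0 kcal/mol for the reaction energy in electronic energy between the separate, relaxed molecules of the two sides at ωB97M-V/def2-TZVP//B3LYP-D3(BJ)/def2-SVP in the gas phase lies 12.6 kcal/mol under the calculated value.

B: Is there a second starting point for the count?

A: Yes, the path has its own, and from there the calculation gives a 59.7 kcal/mol barrier in electronic energy above the minimum at the reactant end of the path at ωB97M-V/def2-TZVP//B3LYP-D3(BJ)/def2-SVP in the gas phase.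

B: What do other levels make of the same structures?

A: Keeping the structures of the saddle point and of the minima on both sides as B3LYP-D3(BJ)/def2-SVP gave them, the barrier in electronic energy above the reactant at its lowest located minimum in the gas phase is 52.3 kcal/mol at B3LYP-D3(BJ)/def2-SVP, 52.5 kcal/mol at B3LYP-D3(BJ)/6-31G(d), 56.7 kcal/mol at PBE0-D3(BJ)/def2-TZVP, 62.9 kcal/mol at ωB97X-D/def2-SVP and 59.9 kcal/mol at ωB97M-V/def2-TZVP.

B: Take the changes one at a time, beginning with the basis set.

A: For the basis set alone, in electronic energy in the gas phase, the change from B3LYP-D3(BJ)/def2-SVP to B3LYP-D3(BJ)/6-31G(d)//B3LYP-D3(BJ)/def2-SVP moves the barrier, counted from the reactant at its lowest located minimum, by 0.2 kcal/mol, which counts as about the same.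

B: A new functional on the same basis?

A: In electronic energy in the gas phase, the change from B3LYP-D3(BJ)/def2-SVP to ωB97X-D/def2-SVP//B3LYP-D3(BJ)/def2-SVP raises the barrier, counted from the reactant at its lowest located minimum, by 10.6 kcal/mol.

B: Functional and basis set both?

A: In electronic energy in the gas phase, the change from B3LYP-D3(BJ)/def2-SVP to PBE0-D3(BJ)/def2-TZVP//B3LYP-D3(BJ)/def2-SVP raises the barrier, counted from the reactant at its lowest located minimum, by 4.4 kcal/mol.

B: Last, a solvent continuum around the molecule?

A: Two solvents, two models each. Going from the gas phase to a conductor-like polarizable continuum model of toluene at B3LYP-D3(BJ)/def2-SVP, in electronic energy, moves the barrier, counted from the reactant at its lowest located minimum, by 0.4 kcal/mol, which counts as about the same. Next, going from the gas phase to the SMD (solvation model based on density) continuum model of toluene at B3LYP-D3(BJ)/def2-SVP, in electronic energy, raises the barrier, counted from the reactant at its lowest located minimum, by 1.2 kcal/mol.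

B: The other solvent?

A: Going from the gas phase to a conductor-like polarizable continuum model of acetonitrile at B3LYP-D3(BJ)/def2-SVP, in electronic energy, moves the barrier, counted from the reactant at its lowest located minimum, by 0.7 kcal/mol, which counts as about the same. Then, going from the gas phase to the SMD (solvation model based on density) continuum model of acetonitrile at B3LYP-D3(BJ)/def2-SVP, in electronic energy, raises the barrier, counted from the reactant at its lowest located minimum, by 1.4 kcal/mol.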